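In `CC[N+:3](=[CH2:4])[O-:1].C/[CH:2]=[CH:8]/CO>>CC[N:3]1[CH2:4][C@@H:8](CO)[C@H:2](C)[O:1]1` the new bonds are C4-C8 and O1-C2, and C4-N3 and C8-C2 each drop to a single bond. The step drawn here, read from left to right, is a 1,3-dipolar cycloaddition of a nitrone to an alkene. The nitrone carries an ethyl group on N3, which holds the formal positive charge; the formal negative charge sits on O1, and C4 is a methylene end. The alkene is drawn trans. Of its two carbons, C8 carries a hydroxymethyl group and takes C4 as its new partner, while C2 carries a methyl group and takes O1. The product is a neutral five-membered ring running N3, C4, C8, C2, O1, and it is drawn with defined stereocentres at C8 and C2, each bearing one hydrogen. The transition state of this step is the exo one, with the methyl group as the reference group, and at the saddle point the reacting atoms form a ring of five atoms. The barriers told here are electronic energies, all at B3LYP-D3(BJ)/def2-SVP; the structures are the gas-phase ones throughout, and a solvent model is laid on them in single-point calculations; as its zero a barrier has the separated molecules. This step has a barrier of 6.2 kcal/mol in the gas phase and one of 9.5 kcal/mol in a conductor-like polarizable continuum model of acetonitrile; that makes a shift of +3.3 kcal/mol. Among the steps counted for the class, 489 in all, the median of the shifts is +3.0 kcal/mol, and +1.6 kcal/mol to +4.4 kcal/mol is the span of eight in ten; this step is one of the counted; it lies within that span. Should a further step of the class come up, add 3.0 kcal/mol to its barrier in the gas phase to estimate the one in the conductor-like model of acetonitrile; the margin on that is 1.4 kcal/mol, the farthest that the span runs from its median; that margin is on the change of medium alone. Taking this step as the case, 6.2 kcal/mol plus 3.0 kcal/mol is 9.2 kcal/mol, while the conductor-like model of acetonitrile gives 9.5 kcal/mol; the two lie 0.3 kcal/mol apart, inside the margin; with nothing added the gap would be 3.3 kcal/mol.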